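At the reactant end of the path, before any bond has started to change, the molecule is the intact tetrazole `C[c:1]1[n:5][n:7][n:8](-c2cccc(-c3ccccc3Cl)c2)[n:4]1`. The whole step as drawn is `C[c:1]1[n:5][n:7][n:8](-c2cccc(-c3ccccc3Cl)c2)[n:4]1>>C[C:1]#[N+:4][N-:8]c1cccc(-c2ccccc2Cl)c1.[N:5]#[N:7]`. The step drawn here, read from left to right, is a loss of dinitrogen from a 2,5-disubstituted tetrazole to a nitrile imine.

The ring of the reactant is five-membered and is built from one carbon and four nitrogens. Read around from the carbon, its atoms run C1, N5, N7, N8, N4 and back to C1. C1 is bonded to N5 and N4 inside the ring and bears a methyl group outside it. N8 is bonded to N7 and N4 inside the ring and bears the aryl group outside it. N5, N7 and N4 bear no substituent. The aryl group is a phenyl ring joined to N8 through one of its carbons, and it carries a further ring at the meta position. That further ring is a chlorophenyl group, with its chlorine ortho to the bond between the two rings. A Kekulé drawing of the tetrazole without formal charges places double bonds at C1-N4 and N7-N5 and single bonds at C1-N5 and N8-N7.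

Now the changes, read from the two ends of the path. C1-N5 breaks, and N8-N7 breaks. These two ring bonds flank the pair N5 and N7, so that pair leaves the ring as dinitrogen, `[N:5]#[N:7]`. N7-N5 rises to a triple bond in this molecule. The three remaining ring atoms stay joined as an open chain, with N4 in the middle, C1 at one end and N8 at the other. This chain is the nitrile imine `C[C:1]#[N+:4][N-:8]c1cccc(-c2ccccc2Cl)c1`. In it, C1-N4 rises to a triple bond, N4 carries a formal positive charge and N8 a formal negative charge. The methyl group stays on C1, and the aryl group stays on N8 with both of its rings unchanged. No new bond forms between atoms that were apart in the tetrazole. One molecule thus becomes two, and all four bond changes belong to the same step.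

At B3LYP-D3(BJ)/def2-SVP in the gas phase: electronic energies, counted from the minimum at the reactant end of the path; a bond's progress is the share made of its change in Wiberg bond order between the path's two ends. The barrier comes to 39.0 kcal/mol, the reaction energy to +18.0 kcal/mol. The saddle point in numbers: C1-N5 1.78 Å (bond order 0.54) and N8-N7 2.19 Å (bond order 0.31). The 74 steps of its class, computed alike, have a median of 68% for how far the two breaking bonds have come at the saddle point, and eight of ten lie between 67% and 71%; here it is 68% on the mean: this step lies at that median. Up to a reaction energy of +20.4 kcal/mol, their median, these steps make up the less uphill half, with saddle points at a median of 68%; the other half at 69%: within a point of each other: in this class the two halves do not part; this step is of the less uphill half. Three classes computed alike, in the order of their median reaction energies, each with that median and with the median of how far the bonds have come at its saddle points: a retro-Diels-Alder loss of dinitrogen from the bicyclic adduct of an azine and an alkene, 196 steps: -35.2 kcal/mol, 39%; a hetero-Diels-Alder reaction of a heterodiene with an alkene, 165 steps: -29.0 kcal/mol, 35%; this step's class, 74 steps: +20.4 kcal/mol, 68%. On a next step of this step's class allow for 3 points to either side of the class's median: eight of ten or more of its steps lie within that.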